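On the left of the arrow, a benzene ring sits on one end of the azide, and an ethyl group and a methyl group sit on the two alkyne carbons: `FC(F)(F)c1ccc([N:4]=[N+:7]=[N-:5])cc1.CC[C:9]#[C:3]C>>CC[c:9]1[n:4](-c2ccc(C(F)(F)F)cc2)[n:7][n:5][c:3]1C`. The step drawn here, read from left to right, is a 1,3-dipolar cycloaddition of an azide to an alkyne.

The azide is a chain of three nitrogens. N4 is the end of the chain that holds the benzene ring. N7 is the middle atom and bears the formal plus charge. N5 is the outer end, holds nothing else and bears the formal minus charge. The drawing has N4-N7 and N7-N5 as double bonds. The benzene ring has one other substituent, a trifluoromethyl group, para to the azide, across the ring from the carbon that holds N4. That group and the benzene ring are untouched in this step.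

The alkyne has five carbons in all. Its triple bond, C9-C3, lies inside the chain, so each of its two carbons holds a carbon group and neither holds a hydrogen. C9 carries the ethyl group and C3 carries the methyl group.

Two bonds form: N4-C9 joins the nitrogen that holds the benzene ring to the carbon that holds the ethyl group, and N5-C3 joins the outer nitrogen to the carbon that holds the methyl group. No bond breaks as drawn. The product has a new five-membered ring of three nitrogens and two carbons, with N4-N7, N7-N5 and C9-C3 as ring bonds, and N7 and N5 carry no formal charge in it.

Counted from the separated molecules: electronic energies, gas phase, geometries from B3LYP-D3(BJ)/def2-SVP throughout. Between B3LYP-D3(BJ)/def2-SVP and B3LYP-D3(BJ)/def2-TZVP this step's barrier moves by +3.2 kcal/mol: from 14.4 kcal/mol to 17.6 kcal/mol. The class's own record, 131 steps computed alike: a median move of +3.6 kcal/mol, eight of ten from +3.0 kcal/mol to +4.9 kcal/mol: this step lies inside that span. The barrier at B3LYP-D3(BJ)/def2-SVP with the class's median added came within 1.3 kcal/mol of the barrier at B3LYP-D3(BJ)/def2-TZVP in eight of ten or more of these steps: allow for as much on a next step of the class. For this step too the sum came within the allowance: 18.0 kcal/mol, 0.4 kcal/mol from its barrier at B3LYP-D3(BJ)/def2-TZVP; taken as it is, the barrier at B3LYP-D3(BJ)/def2-SVP misses that at B3LYP-D3(BJ)/def2-TZVP by 3.2 kcal/mol; this step is one of the 131 steps counted.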